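`CC(=O)[C:1](C)=[N+:3]=[N-:7].C[C:9]#[C:6]Br`

Bonds to make: C1-C9 forms and N7-C6 forms. Nothing is broken outright as drawn; C9-C6 drops to a double bond and C1-N3 to a single bond in the product. The whole labelled step is `CC(=O)[C:1](C)=[N+:3]=[N-:7].C[C:9]#[C:6]Br>>CC(=O)[C@@:1]1(C)[N:3]=[N:7][C:6](Br)=[C:9]1C`.

Who is who. The diazo compound `CC(=O)[C:1](C)=[N+:3]=[N-:7]` carries an acetyl group and a methyl group on C1, and C1 is joined to N3, which is joined to the terminal N7. The alkyne `C[C:9]#[C:6]Br` has a methyl group on C9 and bromine on C6. C1 attaches to the methyl-bearing alkyne carbon and N7 to the bromine-bearing one, so a ring closes through C1, N3, N7, C6 and C9. In the product `CC(=O)[C@@:1]1(C)[N:3]=[N:7][C:6](Br)=[C:9]1C` C1 is a stereocentre holding four different neighbours. At the saddle point the reacting atoms form a ring of five atoms, and the acetyl carbonyl group is noted as s-trans to the reacting C1-N3 double bond.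

Note to self on how the numbers were obtained: the saddle point and the minima on both sides were optimised at B3LYP-D3(BJ)/def2-SVP in the gas phase, and the other levels are single points on those geometries.

Questions I want answered. How high is the barrier at the level that found the geometries? What do the other two levels give for it? What does each give for the reaction energy?

Convention: energies are given in electronic energy at B3LYP-D3(BJ)/def2-SVP in the gas phase, unless something else is named, and a barrier is counted from the separated molecules.

For the geometry's own level the calculation gives a barrier of 13.9 kcal/mol in electronic energy above the separated molecules at B3LYP-D3(BJ)/def2-SVP in the gas phase. The ring closure comes with a reaction energy in electronic energy between the separate, relaxed molecules of the two sides at B3LYP-D3(BJ)/def2-SVP in the gas phase that comes to -50.5 kcal/mol.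

Next, the single point with the other basis set. The result is a barrier of 12.1 kcal/mol in electronic energy above the separated molecules at B3LYP-D3(BJ)/6-31G(d)//B3LYP-D3(BJ)/def2-SVP in the gas phase. As a shift, in electronic energy in the gas phase, the change from B3LYP-D3(BJ)/def2-SVP to B3LYP-D3(BJ)/6-31G(d)//B3LYP-D3(BJ)/def2-SVP lowers the barrier, counted from the separated molecules, by 1.8 kcal/mol. For the two sides I get a reaction energy in electronic energy between the separate, relaxed molecules of the two sides at B3LYP-D3(BJ)/6-31G(d)//B3LYP-D3(BJ)/def2-SVP in the gas phase that comes to -54.5 kcal/mol.

Then the third level. Here the saddle point comes out with a barrier of 17.5 kcal/mol in electronic energy above the separated molecules at ωB97M-V/def2-TZVP//B3LYP-D3(BJ)/def2-SVP in the gas phase. The product side has a reaction energy in electronic energy between the separate, relaxed molecules of the two sides at ωB97M-V/def2-TZVP//B3LYP-D3(BJ)/def2-SVP in the gas phase that comes to -54.6 kcal/mol. Against the geometry's own level, in electronic energy in the gas phase, the change from B3LYP-D3(BJ)/def2-SVP to ωB97M-V/def2-TZVP//B3LYP-D3(BJ)/def2-SVP raises the barrier, counted from the separated molecules, by 3.6 kcal/mol.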